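`C[Si](C)(C)[C@H:2]1[C:5](=O)[CH:7]=[C:1]1C(F)(F)F`

A trimethylsilyl group sits on C2, a trifluoromethyl group on C1 and the carbonyl oxygen on C5, while C7 bears a single hydrogen; the reaction as drawn is `C[Si](C)(C)[C@H:2]1[C:5](=O)[CH:7]=[C:1]1C(F)(F)F>>C[Si](C)(C)/[CH:2]=[C:1](/C(F)(F)F)[CH:7]=[C:5]=O`.

The step drawn here, read from left to right, is an electrocyclic ring opening of a cyclobutenone to a vinylketene.

What is each molecule? The reactant `C[Si](C)(C)[C@H:2]1[C:5](=O)[CH:7]=[C:1]1C(F)(F)F` has a four-membered ring made of C1, C2, C5 and C7, with a ketone at C5 and a ring double bond at C7-C1. C2 is a stereocentre, drawn with one configuration. The product `C[Si](C)(C)/[CH:2]=[C:1](\[CH:7]=[C:5]=O)C(F)(F)F` has no ring: the same four carbons lie in an open chain in the sequence C2, C1, C7, C5, with the silicon on C2 at one end and the oxygen on C5 at the other.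

Which bonds are gone and which are new? C5-C2 breaks, and this opens the ring. No new bond joins two atoms that were apart in the reactant. C5-C7 rises to a double bond, which makes C5 the ketene carbon, with double bonds to C7 and to oxygen. C1-C2 also rises to a double bond, and C7-C1 drops to a single bond.

What does the drawing fix at the new double bond? The stereocentre at C2 is gone. In its place, the trimethylsilyl and trifluoromethyl groups are drawn trans across C1-C2, which places the trimethylsilyl group cis to C7.

The two reaction energies told here are taken between the minima at the two ends of the path, as the product side's energy less the reactant side's; everything here is at B3LYP-D3(BJ)/def2-SVP in the gas phase, the geometries and harmonic frequencies too; the class is one in which one molecule becomes another. For this step the calculation gives a reaction energy of -2.9 kcal/mol in electronic energy and of -3.6 kcal/mol with zero-point energy: its correction is -0.7 kcal/mol. Zero-point energy is what vibrations hold even at absolute zero; as many molecules leave as entered, and what changes is how stiff the vibrations are. Over 550 computed steps of every class in which one molecule becomes another (up to 23 non-hydrogen atoms), the corrections have their median at +0.3 kcal/mol; -1.0 kcal/mol to +2.1 kcal/mol holds four in five; for any such step of a class not counted here the electronic reaction energy stands as the estimate; margin 1.8 kcal/mol. -0.9 kcal/mol is the median correction of 127 counted steps of this one class; four in five of them lie from -1.3 kcal/mol to -0.5 kcal/mol; this step's own correction lies inside that range. On a further step of the class the estimate of the reaction energy with zero-point energy is its electronic reaction energy less 0.9 kcal/mol, give or take 0.4 kcal/mol (how far that range reaches from its median); the two margins come from how far the corrections scatter; the error of the level itself is in neither. On this step the coarser rule adds nothing: -2.9 kcal/mol against -3.6 kcal/mol computed, 0.7 kcal/mol apart, inside the coarser rule's margin of 1.8 kcal/mol. The class's rule on this step: -2.9 kcal/mol less 0.9 kcal/mol gives -3.8 kcal/mol, 0.2 kcal/mol from the computed -3.6 kcal/mol, inside the class's margin of 0.4 kcal/mol; of the two the class's rule lands nearer.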